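Here is today's case: `c12c(cc(Cl)c[c:6]1[CH:2]CO2)C(=O)c1sccc1.[CH2:5]=[CH:7]C#N>>[c:6]12[C@H:2]([CH2:5][CH:7]C#N)COc2c(C(=O)c2cccs2)cc(Cl)c1`. The forecaster thought of C2 as a benzylic radical, and it reasoned that attack at C5 would move the spin onto C7.

You can read the rest off the drawing. The substrate has a five-membered ring fused to a benzene ring, and that benzene ring bears a chlorine and a thienyl ketone. In the acrylonitrile, C5 is the methylene end and C7 carries the cyano group. Which bonds change? C2-C5 forms, and C5-C7 drops to a single bond. What happens here is an addition of a carbon radical to an alkene that carries an acceptor group.

What should this bond formation cost? The forecaster argued that the radical at C2 was delocalised into the ring through C6, and that forming the bond would give up that delocalisation. It expected the cyano group at C7 to recover part of this cost. The forecaster reasoned that polar help should be limited, since the chloro and thienyl ketone groups would make the radical less nucleophilic.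

And how high should the barrier be, counted from the bound partners? The forecaster pictured the large aromatic system holding the acrylonitrile through its dipole. It reasoned that part of this binding would be lost on reaching the geometry for addition, and that this loss would add to the barrier.

What about the shape of the transition state? The forecaster inferred a fairly early transition state from the energy released and, mistakenly, from the stabilised radical: stabilising the attacking radical in fact makes the transition state later. On that mistaken premise, it expected C2-C5 to be slightly longer there than in additions of reactive alkyl radicals.

Now turn to the calculation. OrbMol v2 (a neural network potential) supplied energies and coordinates. The scale is gas-phase electronic energy, from the two partners' complex.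

How high is the climb, then? The step faces a barrier of 12.2 kcal/mol, and the blind forecast of 11.0 kcal/mol for the barrier lies 1.2 kcal/mol under the calculated value. The same step carries a -13.6 kcal/mol reaction energy from the first minimum to the last. Just one starting conformer and arrangement of the partners was followed.

Now look at the bonds, one at a time. The alkene bond comes with C5-C7 measuring 1.33 Å at the reactant end of the path, C5-C7 measuring 1.37 Å at the transition state and C5-C7 measuring 1.49 Å at the product end of the path. The ring bond to the radical centre comes with C6-C2 at 1.39 Å at the start of the path, C6-C2 measuring 1.43 Å in the transition state and C6-C2 measuring 1.51 Å at the path's end.

What of the new bond itself? The computation shows a C2-C5 separation of 1.55 Å at the path's end. Beside it stands C2-C5 measuring 2.18 Å at the saddle point, and the guess of 2.27 Å for C2-C5 is 0.09 Å longer than the calculated value. The potential aims to copy ωB97M-V in def2-TZVPD.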